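Look first at what sits on the reacting atoms. In the sulfine `C/[CH:2]=[S+:6]/[O-:1]`, C2 carries a methyl group and one hydrogen and is double-bonded to S6. S6 has the formal positive charge and bears O1, which has the formal negative charge. In the alkyne `CO[C:8]#[CH:9]`, C8 carries a methoxy group and C9 carries one hydrogen.

The two ends of the sulfine, C2 and O1, can meet the two alkyne carbons in two ways. On the path named substituted carbon at carbon, C2-C8 forms and O1-C9 forms, giving `CO[C:8]1=[CH:9][O:1][S:6][C@@H:2]1C`. On the path named substituted carbon at oxygen, C2-C9 forms and O1-C8 forms, giving `CO[C:8]1=[CH:9][C@H:2](C)[S:6][O:1]1`. Each product, as drawn, has a five-membered ring holding C2, S6, O1, C8 and C9. In both, C2-S6 drops to a single bond, and C8-C9, a triple bond as drawn, is a double bond in the ring. The kinds of change are shared; what differs is which alkyne carbon goes to which end of the sulfine.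

The forecaster reasoned that C2 would be the electron-poor end of the sulfine and that O1 would be the electron-rich end. The forecaster thought that lone-pair donation from the methoxy oxygen would push electron density onto C9 and that C8 would be the electrophilic site. The forecaster argued that polarity should pair C9 with C2 and O1 with C8. The forecaster reasoned that any positive character on C8 would be shared with the methoxy oxygen. The forecaster reasoned that the other orientation would put developing positive charge on the bare C9. The forecaster expected that the substituted carbon at oxygen path would have the lower barrier. The forecaster expected that the gap between the two barriers would be clear.

Now the energies. Barriers are counted from the separated molecules; unless something else is named they are given in electronic energy, in the gas phase, at ωB97M-V/def2-TZVP//B3LYP-D3(BJ)/def2-SVP. The blind forecast that the substituted carbon at oxygen path would have the lower barrier holds: the barrier in electronic energy above the separated molecules at ωB97M-V/def2-TZVP//B3LYP-D3(BJ)/def2-SVP in the gas phase on the substituted carbon at oxygen path, 17.1 kcal/mol, is lower than that on the substituted carbon at carbon path, 21.1 kcal/mol. As for the size of the gap, the blind forecast of 4.0 kcal/mol for the gap by which the substituted carbon at oxygen path would lie below the other, both barriers taken in electronic energy above the separated molecules at ωB97M-V/def2-TZVP//B3LYP-D3(BJ)/def2-SVP in the gas phase, came out exactly right, which counts as a hit.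

What do the two transition states look like? At each one the reacting atoms form a ring of five atoms. For the numbers on the bonds and atoms of that ring, the charges are IAO charges and the bond orders are of Wiberg's kind, in the IAO basis, at B3LYP-D3(BJ)/def2-SVP. How far have the new bonds come at that point? C2-C8 has made 34% of its change in bond order at the transition state of the substituted carbon at carbon path, and O1-C9 has made 26% of its change in bond order. The other pairing comes next: C2-C9 has made 45% of its change in bond order at the transition state of the substituted carbon at oxygen path, and O1-C8 has made 11% of its change in bond order. Within that pair of bonds, C2-C9 is further along than O1-C8 at the transition state of the substituted carbon at oxygen path. For the position along the path, the transition state is early in both paths.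

Now the two paths side by side. The substituted carbon at oxygen path is favoured over the substituted carbon at carbon path, of the paths computed, and the barrier in electronic energy above the separated molecules at ωB97M-V/def2-TZVP//B3LYP-D3(BJ)/def2-SVP in the gas phase of the substituted carbon at carbon path lies 4.0 kcal/mol above that of the substituted carbon at oxygen path. The geometry method has its own pair of barriers: the barrier in electronic energy above the separated molecules at B3LYP-D3(BJ)/def2-SVP in the gas phase on the substituted carbon at oxygen path, 4.8 kcal/mol, is lower than that on the substituted carbon at carbon path, 10.8 kcal/mol. Then the two ring products: the reaction energy in electronic energy between the separate, relaxed molecules of the two sides at ωB97M-V/def2-TZVP//B3LYP-D3(BJ)/def2-SVP in the gas phase on the substituted carbon at oxygen path, -63.9 kcal/mol, is lower than that on the substituted carbon at carbon path, -56.6 kcal/mol.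

Back to the transition states, atom by atom. The methoxy-bearing carbon appears as C8 with a charge of 0.21 e at the transition state of the substituted carbon at oxygen path beside C8 with a charge of 0.10 e at the transition state of the substituted carbon at carbon path. The alkyne carbon with the hydrogen appears as C9 with a charge of -0.29 e at the transition state of the substituted carbon at oxygen path beside C9 with a charge of -0.24 e at the transition state of the substituted carbon at carbon path. On the sulfine side there is C2 with a charge of -0.25 e at the transition state of the substituted carbon at oxygen path beside C2 with a charge of -0.27 e at the transition state of the substituted carbon at carbon path. The oxygen end comes last: the charge on O1 at the transition state of the substituted carbon at carbon path, -0.70 e, is more positive than that at the transition state of the substituted carbon at oxygen path, -0.82 e.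

Does the charge on O1 go along with the barrier here?

In this pair the lower barrier in electronic energy above the separated molecules at ωB97M-V/def2-TZVP//B3LYP-D3(BJ)/def2-SVP in the gas phase goes with the more negative charge on O1 at the transition state.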